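`CC1(C)C[CH:3](C)[C:8]1(N)[OH:4]`

What happens to C3-C8, O4-H4 and C3-H4 in `CC1(C)C[CH:3](C)[C:8]1(N)[OH:4]>>CC(C)(C[CH2:3]C)[C:8](N)=[O:4]`?

The bonds that change in this step: a carbon-hydrogen bond forms, a carbon-carbon bond breaks, a hydrogen-oxygen bond breaks and a carbon-oxygen single bond becomes a double bond; the members of its class, steps that start from one molecule, drawn from two public data sets and recomputed here, share this pattern. The class takes in which changing bonds share an atom and leaves out all else in a structure; in size the members go up to 10 non-hydrogen atoms.

Let us read the reactant from the drawing. It holds a cyclobutane ring of four carbons: C8, C3, a methylene carbon and a carbon with two methyl groups. C8 carries an amino group and a hydroxyl group, and its two ring bonds run to C3 and to the dimethyl carbon. O4 is the oxygen of that hydroxyl group, and H4 is its hydrogen. C3 carries one methyl group and one hydrogen, and its remaining ring bond runs to the methylene carbon. C3 and C8 are neighbours in the ring, and O4 is bonded to C8.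

Now the changes. O4-H4 breaks and C3-H4 forms. C3-C8 breaks, and that opens the ring. C8-O4 rises to a double bond. At the saddle point the reacting atoms C3, C8, O4 and H4 form a ring of four atoms. The product is an open-chain primary amide: C8 bears the doubly bonded O4, the amino group and the dimethyl carbon, and C3 is a methylene carbon with two hydrogens, the former H4 among them, and its methyl group.

In this class one molecule passes through the saddle point; its barriers here are measured from the minimum at the reactant end of the path, at B3LYP-D3(BJ)/def2-SVP, gas phase, on that level's own geometries and harmonic frequencies. A barrier with zero-point energy is the electronic barrier plus the change in the energy that vibrations retain at absolute zero. -3.5 kcal/mol: that is the correction of this step, whose barrier is 51.4 kcal/mol in electronic energy and 47.9 kcal/mol with zero-point energy. In the 191 steps counted for this class the median correction is -4.9 kcal/mol, four in five from -5.7 kcal/mol to -3.9 kcal/mol; this step's correction lies over that range. An estimate for a further step of the class: its electronic barrier with 4.9 kcal/mol taken off, give or take 1.0 kcal/mol; at least four counted steps in five bear that out. The rule's answer for this step is 46.5 kcal/mol, the calculated barrier 47.9 kcal/mol; they part by 1.4 kcal/mol: outside the margin.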